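`C[C@@H:4](c1ccc([N+](=O)[O-])cc1)/[CH:1]=[CH:8]\[CH:5]=[CH2:7]`

I start at C4. It carries a methyl group, a phenyl ring with a nitro group in the para position, the hydrogen H4, and a chain of two double bonds. The chain runs from C4 through C1, C8 and C5 to C7, and C7 is a methylene end. The whole step as drawn is `C[C@@H:4](c1ccc([N+](=O)[O-])cc1)/[CH:1]=[CH:8]\[CH:5]=[CH2:7]>>C/[C:4](c1ccc([N+](=O)[O-])cc1)=[CH:1]\[CH:8]=[CH:5]/[CH3:7]`.

I compare the two sides. H4 sits on C4 on the left and on C7 on the right. The H4-C4 bond breaks. The H4-C7 bond forms. C7 ends up in a methyl group. C4-C1 rises to a double bond, and C8-C5 rises to a double bond. C1-C8 drops to a single bond, and C5-C7 drops to a single bond. The ring and its nitro group keep all their bonds as drawn.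

The step drawn here, read from left to right, is a [1,5]-sigmatropic hydrogen shift.

I fix the geometry next. The saddle point and the minima on both sides were optimised at B3LYP-D3(BJ)/def2-SVP. Both M06-2X/6-311+G(d,p) and M06-2X/def2-TZVP are single points on those structures. Two questions stay open for me. What does each of these two levels do to the barrier? How high is the barrier at each level?

Here the level is B3LYP-D3(BJ)/def2-SVP in the gas phase, energies are told in electronic energy and a barrier is measured from the reactant at its lowest located minimum, save where something else is named.

I take the shifts now, one level at a time. Set against B3LYP-D3(BJ)/def2-SVP, M06-2X/6-311+G(d,p)//B3LYP-D3(BJ)/def2-SVP raises the barrier, counted from the reactant at its lowest located minimum, by 3.5 kcal/mol; both barriers are in electronic energy in the gas phase. I go on to the remaining level. Set against B3LYP-D3(BJ)/def2-SVP, M06-2X/def2-TZVP//B3LYP-D3(BJ)/def2-SVP raises the barrier, counted from the reactant at its lowest located minimum, by 3.9 kcal/mol; both barriers are in electronic energy in the gas phase.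

Now the heights themselves, in the same order. The calculation gives this step a barrier that comes to 32.3 kcal/mol in electronic energy above the reactant at its lowest located minimum at B3LYP-D3(BJ)/def2-SVP in the gas phase. Next comes a barrier that comes to 35.8 kcal/mol in electronic energy above the reactant at its lowest located minimum at M06-2X/6-311+G(d,p)//B3LYP-D3(BJ)/def2-SVP in the gas phase. Then comes a barrier that comes to 36.2 kcal/mol in electronic energy above the reactant at its lowest located minimum at M06-2X/def2-TZVP//B3LYP-D3(BJ)/def2-SVP in the gas phase.

I turn to the two ends of the path. Where does the product lie against the reactant at each level? The computed starting value is a -7.8 kcal/mol reaction energy in electronic energy between the reactant and the product, each at its lowest located minimum at B3LYP-D3(BJ)/def2-SVP in the gas phase. Next comes a -5.1 kcal/mol reaction energy in electronic energy between the reactant and the product, each at its lowest located minimum at M06-2X/6-311+G(d,p)//B3LYP-D3(BJ)/def2-SVP in the gas phase. Then comes a -5.7 kcal/mol reaction energy in electronic energy between the reactant and the product, each at its lowest located minimum at M06-2X/def2-TZVP//B3LYP-D3(BJ)/def2-SVP in the gas phase.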